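In `CN(C)[C:9](=[S:2])[O:4][CH2:3]/[CH:6]=[CH:7]/C1CC1>>CN(C)[C:9]([S:2][C@H:7](C1CC1)[CH:6]=[CH2:3])=[O:4]`, a dimethylamino group stands on C9, the carbon bonded to both S2 and O4, and a cyclopropyl ring stands on C7, the alkene carbon bonded to C6. As drawn, from left to right, this step is a [3,3] rearrangement of an O-allylic thiono compound to the S-allylic thiolo compound, drawn as one step. The reactant has a double bond from C9 to S2, and O4 links C9 to the methylene carbon C3, which is attached to C6 of an alkene drawn trans. C6 and C7 each carry one hydrogen. The S2-C7 bond forms and the O4-C3 bond breaks. C9-O4 rises to a double bond and S2-C9 drops to a single bond. C3-C6 rises to a double bond and C6-C7 drops to a single bond. In the product, C7 is a stereocentre, drawn in one configuration, and C3 is the terminal methylene end of a vinyl group. At the saddle point the six reacting atoms form a ring in the chair shape. The structures are the gas-phase ones throughout, and a solvent model is laid on them in single-point calculations; each barrier stands above the reactant at its lowest located minimum; all barriers rest on electronic energies from B3LYP-D3(BJ)/def2-SVP. This step has a barrier of 25.9 kcal/mol in the gas phase and one of 23.7 kcal/mol in a conductor-like polarizable continuum model of acetonitrile; the shift with the change of medium is -2.2 kcal/mol. In the class as counted, 367 steps, the median shift of the barrier is -1.6 kcal/mol; eight of ten lie between -2.5 kcal/mol and -0.5 kcal/mol; this step belongs to those counted and lies within that span. Where a further step of this class comes in, the class's rule gives that step's barrier in the conductor-like model of acetonitrile as the one in the gas phase less 1.6 kcal/mol, plus or minus 1.1 kcal/mol (so far does the span reach from its median); what the margin covers is the shift's spread among the counted steps, not a model's error; more than half of the median shift is margin here (1.1 kcal/mol of 1.6 kcal/mol): the direction carries to a further step, the size much less so. Carried out on this step, the rule gives 25.9 kcal/mol less 1.6 kcal/mol, that is 24.3 kcal/mol; computed in the conductor-like model of acetonitrile, the barrier is 23.7 kcal/mol; the gap, 0.6 kcal/mol, lies inside the margin; with nothing taken off the gap would be 2.2 kcal/mol.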